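Exam question: how far along its path does the saddle point of this step lie, and where does that place the step among others of its class?

In `CC[CH:6]=[N+:8]=[N-:7]` the carbon C6 carries an ethyl group and one hydrogen, and it is bonded to the central nitrogen N8, which bears the formal positive charge, while the terminal nitrogen N7 bears the formal negative charge. The methylene of the ethyl group stands directly on C6. In `COB(OC)[C:4]#[CH:5]` the triple bond runs between C4 and C5. C4 carries a boron atom with two methoxy groups on it, each methoxy oxygen standing on boron and one atom away from C4, and C5 carries one hydrogen.

The reaction as drawn is `CC[CH:6]=[N+:8]=[N-:7].COB(OC)[C:4]#[CH:5]>>CC[C@@H:6]1[N:8]=[N:7][C:4](B(OC)OC)=[CH:5]1`.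

As drawn, from left to right, this step is a 1,3-dipolar cycloaddition of a diazo compound to an alkyne.

Two new bonds form, and each joins one molecule to the other. C6-C5 forms between the ethyl-bearing carbon of the diazo compound and the hydrogen-bearing end of the alkyne. N7-C4 forms between the terminal nitrogen and the boron-bearing carbon. No bond breaks as drawn. C6-N8 drops to a single bond. C5-C4, a triple bond in the alkyne, is a double bond in the product. N8-N7 is drawn as a double bond on both sides of the arrow.

The ring of `CC[C@H:6]1[CH:5]=[C:4](B(OC)OC)[N:7]=[N:8]1` holds five atoms, in the order C6, N8, N7, C4, C5. In this product C6 has four single bonds, to the ethyl group, to its hydrogen, to N8 and to C5. C4 keeps the boron atom with its two methoxy groups and is now bonded to N7 as well, and C5 keeps its hydrogen. The formal charges of the diazo group are gone, and the product as drawn is neutral at every atom. At the saddle point the reacting atoms C6, C5, C4, N7 and N8 form a ring of five atoms.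

Counted from the complex of the two partners, the energies are electronic, at B3LYP-D3(BJ)/def2-SVP in the gas phase; how far a bond has come is measured by the share made of its change in Wiberg bond order from end to end of the path.

12.6 kcal/mol up to the saddle point, -45.1 kcal/mol from end to end of the path.

The saddle point in numbers: C6-C5 2.13 Å (bond order 0.35) and N7-C4 2.56 Å (bond order 0.18).

The 233 steps of its class, computed alike, have a median of 27% for how far the two forming bonds have come at the saddle point, and eight of ten lie between 23% and 30%; here it is 25% on the mean: this step lies inside that span.

These steps split at their median reaction energy, -44.0 kcal/mol: the more downhill half has its saddle points at a median of 25%, the other half at 28%: in this class the bonds have come less far at the saddle points of the more downhill steps; this step is of the more downhill half.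

Three classes computed alike, in the order of their median reaction energies, each with that median and with the median of how far the bonds have come at its saddle points: this step's own class, 233 steps: -44.0 kcal/mol, 27%; 43 steps of the kind a retro-Diels-Alder loss of an alkene from a bicyclooctadiene to an arene: -10.3 kcal/mol, 50%; 71 steps of the kind a 1,3-dipolar cycloaddition of nitrous oxide to an alkene: +0.9 kcal/mol, 42%. At the more reliable ωB97M-V/def2-TZVP the median reaction energy for the 1,3-dipolar cycloaddition of nitrous oxide to an alkene would be about -5 kcal/mol in place of +0.9 kcal/mol, so over half of the steps counted for it are downhill, not uphill.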